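`C/[N+:5]([O-:7])=[CH:1]/C#N.C1[CH:6]=[CH:2]1>>C[N:5]1[O:7][C@H:2]2C[C@H:6]2[C@@H:1]1C#N`

`C/[N+:5]([O-:7])=[CH:1]/C1CC1.C1[CH:6]=[CH:2]1>>C[N:5]1[O:7][C@@H:2]2C[C@@H:6]2[C@H:1]1C1CC1`

Taken from left to right as drawn, each of the two reactions is a 1,3-dipolar cycloaddition of a nitrone to an alkene.

The group on C1 is the one change: the cyano member carries a cyano group there, the cyclopropyl member a cyclopropyl group. The cyano group is joined to C1 through its carbon, the cyclopropyl group through one carbon of its own three-membered ring. On the left-hand side of each reaction stand two separate molecules. One is the nitrone, with a double bond between C1 and N5, a formal plus charge on N5, and O7 on N5 with a formal minus charge. The other is the alkene, a three-membered ring with its double bond between C6 and C2 and a methylene group as the third ring atom. On the right-hand side stands one molecule: a ring of five atoms, N5, O7, C2, C6 and C1, fused along C6-C2 to the three-membered ring. C1-C6 and O7-C2 form. C1-N5 drops to a single bond, C6-C2 drops to a single bond, and the formal charges on N5 and O7 are gone. The changed group sits on an atom whose bonds change: on the left-hand side C1 is the carbon of the double bond to N5, on the right-hand side the ring carbon bonded to N5 and C6.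

The reaction energies compared are electronic ones, for the gas phase; the four numbers rest on the structures optimised at B3LYP-D3(BJ)/def2-SVP; a difference of 1.0 kcal/mol or less is too close to call; above that, the lower reaction energy is the more negative or less positive one; either member's reaction energy is a difference between the separate, relaxed molecules of the two sides: right-hand side less left-hand side.

At B3LYP-D3(BJ)/def2-SVP, -53.4 kcal/mol is computed as the reaction energy of the cyano member, -52.5 kcal/mol as that of the cyclopropyl member: a difference of 0.9 kcal/mol, too close to call.

At B3LYP-D3(BJ)/def2-TZVP the cyano member shows a reaction energy of -47.9 kcal/mol, the cyclopropyl member one of -44.5 kcal/mol; the difference comes to 3.4 kcal/mol, and the lower value belongs to the cyano member.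

Subtracting the cyano member's reaction energy from the cyclopropyl member's gives the energy of a formal exchange: the cyclopropyl member's reaction forwards, the cyano member's backwards.

Putting B3LYP-D3(BJ)/def2-TZVP in place of B3LYP-D3(BJ)/def2-SVP shifts the cyano member's reaction energy by +5.5 kcal/mol and the cyclopropyl member's by +8.0 kcal/mol; that takes the difference from +0.9 kcal/mol to +3.4 kcal/mol: a change of 2.5 kcal/mol.

In this class, where 286 pairs of 353 reactions are counted, a reaction energy shifts by 7.1 kcal/mol in the median, a difference by 0.6 kcal/mol (sizes only); eight in ten differences change by 1.1 kcal/mol at most; for the 195 pairs that can be ranked at B3LYP-D3(BJ)/def2-SVP, the ranking at B3LYP-D3(BJ)/def2-TZVP is the same in 176, reversed in none and too close to call in 19; this pair is one of the pairs counted for the class.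

Looking ahead to the next pair of this class, estimate the difference at B3LYP-D3(BJ)/def2-TZVP by the one at B3LYP-D3(BJ)/def2-SVP; eight times out of ten the two lie within 1.1 kcal/mol; of the 195 ranked pairs the ranking survives in 176; for a single reaction energy the median shift is 7.1 kcal/mol: at least twice a difference's 0.6 kcal/mol; agreement between the two settings is counted; the accuracy of either level is a separate matter.

The rule, applied to this pair, misses by 2.5 kcal/mol, outside the 1.1 kcal/mol allowed; no ranking can be given at B3LYP-D3(BJ)/def2-SVP; at B3LYP-D3(BJ)/def2-TZVP the cyano member is the lower.

How often such an estimate holds was counted on some computed cases of the class; for further cases it may hold less often.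

The reaction energies are better taken from ωB97M-V/def2-TZVP, which on the same geometries gives -59.3 kcal/mol for the cyano member and -55.2 kcal/mol for the cyclopropyl member.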